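Groups at the reacting atoms, read straight off the drawing: `[CH:7]#[N+:3][CH2-:9].C[C:2](C(F)(F)F)=[CH2:8]>>C[C@:2]1(C(F)(F)F)[CH2:9][N:3]=[CH:7][CH2:8]1`. As drawn, from left to right, this step is a 1,3-dipolar cycloaddition of a nitrile ylide to an alkene.

Ylide side, `[CH:7]#[N+:3][CH2-:9]`: the reacting ends carry hydrogens and no other group. C7 has one hydrogen and a triple bond to N3. C9 is a methylene end with two hydrogens. N3 has the formal plus charge and C9 the formal minus charge, and N3 bears nothing beyond C7 and C9. So the chain C7, N3, C9 is the whole molecule, with a reacting carbon at each end.

Alkene side, `C[C:2](C(F)(F)F)=[CH2:8]`: all the substitution sits on one carbon. C2 carries a methyl group and a trifluoromethyl group and has no hydrogen. C8 is a methylene end with two hydrogens, joined to C2 by the double bond. So one alkene carbon has two carbon groups and the other has none.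

Pairing as drawn: the ylide's hydrogen-bearing carbon C7 meets the unsubstituted alkene end C8, and the ylide's methylene C9 meets the substituted C2. Two bonds form, C7-C8 and C9-C2, and C8-C2 drops to a single bond. No hydrogen changes its atom anywhere in the step.

What is new in `C[C@@:2]1(C(F)(F)F)[CH2:8][CH:7]=[N:3][CH2:9]1`: a five-membered ring with one nitrogen in it, holding a carbon-nitrogen double bond where the ylide had its triple bond, and with the formal charges gone. C2 now bears four carbon substituents, methyl, trifluoromethyl, C8 and C9, and is a stereocentre, drawn as one configuration. C7 keeps its one hydrogen and now bears C8. C8 and C9 are the two ring methylene carbons, each with its two hydrogens.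

Geometries from B3LYP-D3(BJ)/def2-SVP; on them electronic energies in the gas phase, barriers from the separated molecules. At B3LYP-D3(BJ)/def2-SVP this step's barrier is 2.0 kcal/mol, at B3LYP-D3(BJ)/def2-TZVP 4.5 kcal/mol: a move by +2.5 kcal/mol. Eight of ten of the 102 steps of its class computed alike show a move between +1.4 kcal/mol and +2.2 kcal/mol, with a median of +1.8 kcal/mol: this step lies over the upper end of that span. What to allow for on a next step of this class computed alike: 0.4 kcal/mol around the barrier at B3LYP-D3(BJ)/def2-SVP with the class's median added, as in eight of ten or more of these steps. Held against this step: the sum, 3.8 kcal/mol, lies 0.7 kcal/mol from the barrier at B3LYP-D3(BJ)/def2-TZVP, 4.5 kcal/mol: outside the allowance.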